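`C/[CH:9]=[N:4]\O.[H]/N=[CH:1]\[NH2:6]`

We have C9-C1 and N4-N6 to make and N6-C1 to break, and here is the whole thing on the board: `C/[CH:9]=[N:4]\O.[H]/N=[CH:1]\[NH2:6]>>[H]/N=[CH:1]\[CH:9](C)[N:4](O)[NH2:6]`. On the left, `C/[CH:9]=[N:4]\O` has C9 joined to N4 by a double bond, with the methyl group on C9 and the hydroxyl group on N4. Its partner `[H]/N=[CH:1]\[NH2:6]` has C1 holding the amino nitrogen N6 and a double bond to a second nitrogen. The methyl group, the hydroxyl group and that second nitrogen are bystanders as drawn: each sits on the same atom on both sides. C9-N4 drops to a single bond. On the right, C9 carries C1, the methyl group, a hydrogen and N4, while N4 carries C9, the hydroxyl group and N6. So N6 trades C1 for N4 as its neighbour, and C1 trades N6 for C9. The reacting atoms C9, N4, N6 and C1 form a ring of four atoms at the transition state.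

Two conventions go on the board now. Barriers are counted from the complex of the two partners; unless something else is named they are given in electronic energy, in the gas phase, at B3LYP-D3(BJ)/def2-SVP. Also, the bond orders are of Wiberg's kind, in the IAO basis and the charges are IAO charges.

We run our eye along the ring, from C9-C1 to N4-N6 to N6-C1. At 51% of the stretch of the path in which the bonds change the electronic energy at B3LYP-D3(BJ)/def2-SVP in the gas phase is 85.6 kcal/mol above the complex of the two partners, with C9-C1 at 1.69 Å (bond order 0.70), N4-N6 at 1.99 Å (0.39), N6-C1 at 1.53 Å (0.86). Where does the transition state lie? The transition state comes at 59% of the stretch of the path in which the bonds change. How high does it stand? The calculation finds a barrier in electronic energy above the complex of the two partners at B3LYP-D3(BJ)/def2-SVP in the gas phase that comes to 88.9 kcal/mol. Right beside that stands a barrier in electronic energy above the complex of the two partners at ωB97M-V/def2-TZVP//B3LYP-D3(BJ)/def2-SVP in the gas phase that comes to 91.1 kcal/mol.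

How far have C9-C1, N4-N6 and N6-C1 come in bond order there? The three forming and breaking bonds have made 58% of their change in bond order at the transition state, on average: by that measure (under 40% early, over 60% late) it is central; where it lies on the way, in per cent of the stretch, is another measure. Which of the two new bonds has come further? At the transition state, N4-N6 is less advanced than C9-C1. Do the bonds change together or one after the other? Along the path C9-C1 changes before N4-N6, and along the path N6-C1 lags behind C9-C1. C9-C1 reaches half of its change at 38% of the stretch of the path in which the bonds change; N4-N6 reaches half of its change at 57% of that stretch; N6-C1 reaches half of its change at 66% of that stretch. The path has a single stage.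

We turn back to N6-C1, the bond that breaks, and read it beside C9-C1 and N4-N6. At 74% of the stretch of the path in which the bonds change the electronic energy at B3LYP-D3(BJ)/def2-SVP in the gas phase is 77.0 kcal/mol above the complex of the two partners, with C9-C1 at 1.60 Å (bond order 0.89), N4-N6 at 1.66 Å (0.88), N6-C1 at 1.74 Å (0.46). The point at 74% of that stretch is not the path's end: its energy stands 54.8 kcal/mol above the minimum at the product end of the path. The path carries a 22.2 kcal/mol reaction energy in electronic energy between the minima at the two ends of the path at B3LYP-D3(BJ)/def2-SVP in the gas phase.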